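Two bonds have to change in `COC(=O)C[N+:3]([B-:1](F)(F)[CH2:5][CH:7]=[CH2:4])=[CH2:8]>>COC(=O)C[N:3]([B:1](F)F)[CH2:8][CH2:4][CH:7]=[CH2:5]`: C4-C8 has to form and C5-B1 has to break. As drawn, from left to right, this step is a transfer of the allyl group from boron to the imine carbon within the adduct of an allylborane with an imine, over a ring of six, giving an aminoborane. What do you see in the reactant? Start at N3, which carries the positive charge. It has three neighbours: B1, the methylene end C8, joined to it by a double bond, and a methylene carbon that carries the methyl ester group. B1 carries the negative charge and bears two fluorines and the allyl group, attached through C5, with C7 in the middle and the methylene end C4 double-bonded to C7. Where does the new bond go? It joins the two methylene ends, C4 and C8, and N3-C8 drops to a single bond. Along the allyl group, C4-C7 drops to a single bond and C7-C5 rises to a double bond. At the saddle point you can trace the reacting atoms B1, N3, C8, C4, C7 and C5 as a ring of six atoms, a chair. And what is new in the product, `[CH2:5]=[CH:7][CH2:4][CH2:8][N:3](CC(=O)OC)[B:1](F)F`? C8 now bears C4, C5 is a terminal methylene end, and B1 and N3 carry no formal charge. Geometries from B3LYP-D3(BJ)/def2-SVP; on them electronic energies in the gas phase, barriers from the reactant at its lowest located minimum. 6.2 kcal/mol at M06-2X/def2-TZVP, 7.1 kcal/mol at ωB97M-V/def2-TZVP: this step's barrier moves by +0.9 kcal/mol between the two. The moves of 192 steps computed alike in its class have the median +0.9 kcal/mol; eight of ten of those steps lie between +0.5 kcal/mol and +1.2 kcal/mol: this step lies inside that span. What carries over to a next step computed alike is the barrier at M06-2X/def2-TZVP plus the class's median, with an allowance of 0.4 kcal/mol, as an estimate of the barrier at ωB97M-V/def2-TZVP: no fewer than eight of ten counted steps lay within the allowance. This step's own barriers, 6.2 kcal/mol at M06-2X/def2-TZVP and 7.1 kcal/mol at ωB97M-V/def2-TZVP, differ by 0.9 kcal/mol; after the median is added the sum, 7.1 kcal/mol, stands 0.0 kcal/mol away, within the allowance. This step is one of the 192 steps counted.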